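What happens when diazomethane meets this imine, and what barrier do I allow for?

The drawing already tells you which groups sit on the reacting atoms: `[CH2:1]=[N+:9]=[N-:8].C/[N:3]=[CH:7]/CC(F)(F)F>>C[N:3]1[N:8]=[N:9][CH2:1][C@@H:7]1CC(F)(F)F`. As drawn, from left to right, this step is a 1,3-dipolar cycloaddition of a diazo compound to an imine.

Take the diazo compound, diazomethane, from one end to the other. C1 bears two hydrogens and a double bond to N9. N9 stands in the middle of the chain and carries the formal positive charge. It is joined by a double bond to the end atom N8, which carries the formal negative charge and bears nothing else.

Now the imine. N3 bears a methyl group and a double bond to C7. C7 bears one hydrogen and a methylene carbon, and that methylene carbon carries a trifluoromethyl group. As drawn, the methyl group on N3 and the side chain on C7 lie on opposite sides of the double bond.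

Next, pair up the ends of the two molecules. C1 meets C7, and the new bond C1-C7 forms. N8 meets N3, and the new bond N8-N3 forms. C1-N9 drops to a single bond, and C7-N3 drops to a single bond. Between N9 and N8 a double bond is drawn on both sides of the arrow. At the saddle point C1, N9, N8, N3 and C7 form a ring of five atoms.

What is new in the product `C[N:3]1[N:8]=[N:9][CH2:1][C@@H:7]1CC(F)(F)F` is a ring of five atoms with no formal charges. N3 now bears N8 beside its methyl group, and C7, a stereocentre as drawn, now bears C1 beside its hydrogen and side chain.

Electronic energies in the gas phase, barriers from the separated molecules; both levels on geometries from B3LYP-D3(BJ)/def2-SVP. The barrier of this step: 16.5 kcal/mol at B3LYP-D3(BJ)/def2-SVP; 19.7 kcal/mol at ωB97M-V/def2-TZVP; the move, +3.2 kcal/mol. That move has a median of +3.2 kcal/mol in its class (54 steps computed alike) and runs from +2.0 kcal/mol to +4.2 kcal/mol in eight of ten: this step lies inside that span. For a next step of this class computed alike: add the class's median to the barrier at B3LYP-D3(BJ)/def2-SVP and allow for 1.2 kcal/mol: in eight of ten or more of these steps the sum lay that near the barrier at ωB97M-V/def2-TZVP. On this step itself 16.5 kcal/mol with the median added gives 19.7 kcal/mol, 0.0 kcal/mol from the 19.7 kcal/mol at ωB97M-V/def2-TZVP: within that allowance; without the median added the miss is 3.2 kcal/mol; this step is itself among the 54 steps counted.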